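`COc1ccc([S@@:5](=[O:8])[C@@H:1](C)[CH3:3])cc1`

Notes on this one, for later. Bonds to track: H3-O8 has to form, H3-C3 has to break and C1-S5 has to break. Here is the step as drawn: `COc1ccc([S@@:5](=[O:8])[C@@H:1](C)[CH3:3])cc1>>COc1ccc([S:5][OH:8])cc1.C[CH:1]=[CH2:3]`. As drawn, from left to right, this step is a sulfoxide syn elimination.

Left side first, `COc1ccc([S@@](=O)C(C)C)cc1`. S5 carries O8, a para-methoxyphenyl ring and C1, and S5 is drawn as a stereocentre. C1 is the central carbon of an isopropyl group, C3 is one of its two methyl carbons, and H3 is one of the hydrogens on C3. The ring and its methoxy group carry no labels, and they look the same on both sides of the arrow.

Right side: two molecules come out of one, with no formal charges drawn anywhere. In `COc1ccc([S:5][OH:8])cc1` S5 keeps the ring and O8, S5-O8 drops to a single bond, and O8 now carries the former H3. In `[CH2:3]=[CH:1]C` C3-C1 rises to a double bond, and the other methyl group stays on C1 as the methyl group of the alkene. So H3 has to travel from C3 to O8, and the isopropyl group leaves S5 as an alkene.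

For these notes, barriers are counted from the minimum at the reactant end of the path; unless something else is named they are given in electronic energy, in the gas phase, at B3LYP-D3(BJ)/def2-SVP. Also, bond orders are Wiberg bond orders in the IAO basis.

H3 and C1 are the atoms to watch, and in the calculation at 4% of the stretch of the path in which the bonds change the electronic energy at B3LYP-D3(BJ)/def2-SVP in the gas phase is 6.3 kcal/mol above the minimum at the reactant end of the path, with H3-O8 at 2.00 Å (bond order 0.05), H3-C3 at 1.11 Å (0.90), C1-S5 at 2.01 Å (0.75).

Where does the transition state lie? The transition state lies at 57% of the stretch of the path in which the bonds change. How high is it? The climb comes to a 22.9 kcal/mol barrier in electronic energy above the minimum at the reactant end of the path at B3LYP-D3(BJ)/def2-SVP in the gas phase. Beside that number stands a 35.3 kcal/mol barrier in electronic energy above the minimum at the reactant end of the path at ωB97M-V/def2-TZVP//B3LYP-D3(BJ)/def2-SVP in the gas phase.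

How far have the three changing bonds come at that point? The three forming and breaking bonds have made 53% of their change in bond order at the transition state, on average: by that measure (under 40% early, over 60% late) it is central; where it lies on the way, in per cent of the stretch, is another measure. The path has a single stage.

Do H3-C3 and H3-O8 change together, or one after the other? Along the path H3-C3 and H3-O8 change together. At the transition state, which of these two has come further? At the transition state, H3-C3 and H3-O8 are about equally far along. And C1-S5: where along the stretch is it half changed? C1-S5 is half changed at 54% of the stretch of the path in which the bonds change.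

Back to H3 and C1: at 98% of the stretch of the path in which the bonds change the electronic energy at B3LYP-D3(BJ)/def2-SVP in the gas phase is 9.8 kcal/mol above the minimum at the reactant end of the path, with H3-O8 at 0.99 Å (bond order 0.77), H3-C3 at 1.87 Å (0.08), C1-S5 at 2.81 Å (0.07). At 98% of that stretch the path is not yet at its end: the energy there lies 4.3 kcal/mol above the minimum at the product end of the path. The calculation gives the whole step a reaction energy of 5.5 kcal/mol in electronic energy between the minima at the two ends of the path at B3LYP-D3(BJ)/def2-SVP in the gas phase. The def2-SVP basis is too small for the bonds of oxidised sulfur. On the same geometries the more reliable ωB97M-V/def2-TZVP gives this step a reaction energy of +14.3 kcal/mol.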